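What the forecaster could see was the drawing of the step, the bonds that change, the level, the medium and the questions asked; every number of the calculation stayed hidden from it. The drawing is `c1oc(cc(=O)c1OCc1ccccc1)[C@:9](OCC(F)(F)F)([O-:11])[NH+:6]1CCCC1.[nH:3]1[c:5](cccc1)=[O:1]>>c1(cc(c(co1)OCc1ccccc1)=O)[C@:9](OCC(F)(F)F)([OH:11])[N:6]1CCCC1.c1[c:5]([OH:1])[n:3]ccc1`. The step is a proton relay via 2-pyridone which converts a zwitterionic tetrahedral adduct into the neutral one.

The structures can be read directly. In the substrate, C9 carries O11, which bears a negative formal charge, and N6, which bears H6 and a positive formal charge. C9 also carries the trifluoroethoxy group and the pyranone ring. In the pyridone, N3 bears H3 and C5 bears O1. As drawn, O11-H3 and H6-O1 form, while N6-H6 and N3-H3 break.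

The forecaster reasoned that the separated charges of the reactant would be very costly in the gas phase. It expected the alkoxide oxygen O11 to remain far more basic than N3. The trifluoroethoxy group and the pyranone ring should tame that alkoxide only partly. The same groups should make H6 unusually acidic. The forecaster pictured both transfers within one cyclic array. It expected H3 to sit largely on O11 at the saddle, and it expected negative charge to develop on O1. That charge should then pull H6 from N6, and this second motion should define the top of the barrier. The N6-H6 bond should therefore be clearly stretched beyond its normal length, and the O11-H3 bond should be close to formed but a little long. The forecaster thought that only light atoms would move, with little reorganisation of the heavy atoms. It reasoned that the loss of zero-point energy in the stretching modes should further reduce the effective free energy barrier.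

Now to the calculation. The origin of both energies and geometries is the neural network potential OrbMol v2. Values are gas-phase free energy (low modes after Grimme, 1 atm and 298 K), counted from the minimum at the start of the path; in that minimum the molecules lie together as one complex.

For the overall change the calculation reports a reaction energy of -1.4 kcal/mol from one end of the path to the other, where the products stay together as one complex. The saddle point comes out with a barrier of 1.6 kcal/mol; the blind forecast of 2.5 kcal/mol for the barrier turned out 0.9 kcal/mol too high. One conformer and arrangement of the partners was followed, and a lower one may exist.

The geometry comes next, beginning with the two outer pictures. The two bonds that break appear as N6-H6 at 1.04 Å at the reactant end of the path and N3-H3 at 1.05 Å at the path's start. The two bonds that form appear as O11-H3 at 0.99 Å at the path's product end and H6-O1 at 1.00 Å at the product end.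

At the saddle point, the bond forming to the alkoxide oxygen has an O11-H3 separation of 1.15 Å at the transition state; the guess of 1.12 Å for O11-H3 ended up 0.03 Å too short. The second forming bond, on the pyridone oxygen, shows H6-O1 measuring 1.46 Å in the transition state.

Bond orders describe the same picture. The Wiberg bond orders are those of GFN2-xTB. The two bonds to H3 carry a bond order of 0.50 for O11-H3 at the saddle and a bond order of 0.37 for N3-H3. The two bonds to H6 carry a bond order of 0.21 for H6-O1 and a bond order of 0.68 for N6-H6. The two carbon-oxygen bonds, one in each partner, come to a bond order of 1.14 for O11-C9 and a bond order of 1.36 for O1-C5.

The lengths of the breaking bonds remain. The bond to the pyridone nitrogen shows N3-H3 measuring 1.35 Å at the saddle point. Its counterpart at the ammonium nitrogen comes to N6-H6 at 1.10 Å at the saddle; the forecast of 1.22 Å for N6-H6 ended up 0.12 Å too long. The potential was fitted to ωB97M-V in def2-TZVPD. A correction fitted to DFT on steps of this kind lowered the energy of the saddle point by three tenths of a kcal/mol.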